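On seeing the structures, the forecaster thought of a small ring that opens while a group moves across. The starting material is `C=[C:3]=[N:8][C:5]1(C)[N:6]=[C:7]1[O:2]N`. It has a three-membered ring made of C5, N6 and C7. C5 carries a methyl group and the nitrogen N8, and N8 is doubly bonded to C3, the middle carbon of a cumulated chain. C7 carries the oxygen O2 of an aminooxy group. The product is `C=[C:3](/[N:8]=[C:5](/C)[C:7]#[N:6])[O:2]N`: the ring is gone, C7 and N6 are a cyano group, the double bond of N8 has moved from C3 to C5, and O2 now sits on C3.

The forecaster reasoned that the opening of the ring and the move of the oxygen would happen in one cyclic motion. It expected the release of the small ring, the new cyano group and the loss of the cumulated chain to push the reaction hard toward product. The forecaster argued that the ring opening should be the more advanced event at the top of the hill, because the developing cyano group would be what pushes O2 off C7. So C5-N6 was expected to be clearly stretched, while O2-C7 should be lengthened only moderately. The forecaster judged that the ring and the reactive middle carbon of the chain would help, and that the barrier should come out moderate for a ring cleavage. With one bond expected to be advanced and the other not, the forecaster concluded that the transition state would be central.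

Now to the optimised structures, taking the ring bond as the starting point. The calculation has C5-N6 measuring 1.56 Å at the reactant end of the path and, at the saddle point, C5-N6 measuring 2.37 Å at the transition state. On this ring bond, the forecast of 1.95 Å for C5-N6 is 0.42 Å shorter than the calculated value.

The bond from the oxygen to the ring comes next. The geometry shows O2-C7 measuring 1.32 Å at the reactant end of the path, and at the top of the path O2-C7 measuring 1.46 Å at the transition state. The forecast of 1.75 Å for O2-C7 is 0.29 Å longer than the calculated value. The new contact is found as C3-O2 measuring 2.29 Å, against C3-O2 measuring 1.37 Å at the product end of the path. The reacting atoms at the saddle point form a ring of six atoms, and the structure has a single imaginary frequency of 267i cm-1. As for what moves in that vibration, of the stretching of the three forming and breaking bonds in the imaginary mode, C3-O2 makes up 87%.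

How much does the climb cost? For the energies, the level is ωB97M-V/def2-TZVP//B3LYP-D3(BJ)/def2-SVP in the gas phase and the energies are given in electronic energy, unless something else is named; a barrier is counted from the minimum at the reactant end of the path. In the calculation the product side lies at a -38.2 kcal/mol reaction energy in electronic energy between the minima at the two ends of the path at ωB97M-V/def2-TZVP//B3LYP-D3(BJ)/def2-SVP in the gas phase. The climb depends on the method used for the energy: keeping the structures of the saddle point and of the minima on both sides as B3LYP-D3(BJ)/def2-SVP gave them, the barrier in electronic energy above the minimum at the reactant end of the path in the gas phase is 23.7 kcal/mol at B3LYP-D3(BJ)/def2-SVP, 34.8 kcal/mol at M06-2X/def2-TZVP and 32.2 kcal/mol at ωB97M-V/def2-TZVP. Concerning the height, the blind forecast of 24.0 kcal/mol for the barrier in electronic energy above the minimum at the reactant end of the path at ωB97M-V/def2-TZVP//B3LYP-D3(BJ)/def2-SVP in the gas phase lies 8.2 kcal/mol under the calculated value.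

What remains is how far the bonds have come at the saddle point. For this, the charges are IAO charges and the bond orders are of Wiberg's kind, in the IAO basis, at B3LYP-D3(BJ)/def2-SVP. In these terms C5-N6 has made 79% of its change in bond order at the transition state, while O2-C7 has made 28% of its change in bond order. For the new bond to the chain, C3-O2 has made 13% of its change in bond order. Over the set, on average the three forming and breaking bonds stand at 40% of their change in bond order. As to where the saddle point lies on the path, the blind forecast that the transition state would be central does not hold: the saddle point is early.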